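`Clc1ccc([N:4]=[N+:2]=[N-:9])cc1.C[C:8]#[C:3]C(F)(F)F`

Let's begin with the bonds you have to make: N4-C3 and N9-C8, two new ones, and as drawn you break none outright. Here is the whole reaction on the board: `Clc1ccc([N:4]=[N+:2]=[N-:9])cc1.C[C:8]#[C:3]C(F)(F)F>>C[c:8]1[n:9][n:2][n:4](-c2ccc(Cl)cc2)[c:3]1C(F)(F)F`. As drawn, from left to right, this step is a 1,3-dipolar cycloaddition of an azide to an alkyne.

Now go through the labels with me. On the left you have a chain of three nitrogens. N4 carries the chlorophenyl ring, N2 stands in the middle with the formal plus charge, and N9 is the open end with the formal minus charge. In the other molecule, C3 and C8 are the two alkyne carbons: C3 carries the trifluoromethyl group, C8 carries the methyl group, and neither carries a hydrogen.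

Now look to the right of the arrow. N4 is joined to C3 and N9 is joined to C8, so the three nitrogens and the two carbons make up one ring. Walk around it and you meet N4, N2, N9, C8 and C3, and then you are back at N4. The product holds a five-membered ring. You can see that the trifluoromethyl group and the chlorophenyl ring end up on neighbouring ring atoms. N2-N9 and C3-C8 are present on both sides of the arrow, inside the new ring. The chlorine stays on its benzene ring.

One convention for the energies: unless something else is named, an energy here is an electronic energy at B3LYP-D3(BJ)/def2-SVP in the gas phase and a barrier is counted from the complex of the two partners. And one for the bonds: by bond order is meant the Wiberg bond order in the IAO basis, by charge the IAO charge.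

Keep your eye on the pairs N4 with C3 and N9 with C8. 2% into the stretch of the path in which the bonds change, the electronic energy at B3LYP-D3(BJ)/def2-SVP in the gas phase stands at 12.2 kcal/mol above the complex of the two partners; N4-C3 is 2.45 Å long (bond order 0.07), N9-C8 is 2.52 Å long (0.07).

Where does the transition state lie? 31% of the stretch of the path in which the bonds change lies before the transition state. How high is the climb to it? The calculation gives an 18.5 kcal/mol barrier in electronic energy above the complex of the two partners at B3LYP-D3(BJ)/def2-SVP in the gas phase. On the same geometry, a second calculation arrives at a 22.5 kcal/mol barrier in electronic energy above the complex of the two partners at ωB97M-V/def2-TZVP//B3LYP-D3(BJ)/def2-SVP in the gas phase.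

How long are N4-C3 and N9-C8 at the top? 31% into the stretch of the path in which the bonds change, the electronic energy at B3LYP-D3(BJ)/def2-SVP in the gas phase stands at 18.5 kcal/mol above the complex of the two partners; N4-C3 is 2.21 Å long (bond order 0.26), N9-C8 is 2.13 Å long (0.31). And how far have the two forming bonds come there? The two forming bonds have made 22% of their change in bond order at the transition state, on average: by that measure (under 40% early, over 60% late) it is early; where it lies on the way, in per cent of the stretch, is another measure. The path has a single stage.

Walk on along the path and stay with N4-C3 and N9-C8. 75% into the stretch of the path in which the bonds change, the electronic energy at B3LYP-D3(BJ)/def2-SVP in the gas phase stands at 17.1 kcal/mol below the complex of the two partners; N4-C3 is 1.76 Å long (bond order 0.86), N9-C8 is 1.52 Å long (1.05).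

Note that the path goes on beyond the point at 75% of that stretch: the energy there is still 47.0 kcal/mol above the minimum at the product end of the path. The step as a whole has a reaction energy that comes to -64.1 kcal/mol in electronic energy between the minima at the two ends of the path at B3LYP-D3(BJ)/def2-SVP in the gas phase.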